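`C/[CH:4]=[CH:9]/[N:3]=[O:2]`

Four atoms make the ring in which the bonds change at the saddle point: C4, C9, N3 and O2. I start from `C/[CH:4]=[CH:9]/[N:3]=[O:2]`. The chain runs C4 to C9 to N3 to O2, with a methyl group on C4. The product is `C[CH:4]1[O:2][N:3]=[CH:9]1`. What has to happen? O2 sits at one end of the chain and C4 at the other. C4-O2 forms. That is the one new bond, and nothing breaks outright. Then the double bonds shift. C9-C4 drops to a single bond. C9-N3 rises to a double bond. N3-O2 drops to a single bond. I commit to that: one ring closure, three bonds changing their order inside the same step.

Now the energies. I need a convention before any number: unless something else is named, an energy here is an electronic energy at B3LYP-D3(BJ)/def2-SVP in the gas phase, and a barrier is counted from the minimum at the reactant end of the path. That is also the level at which the saddle point and the minima on both sides were optimised. How high is the climb to this ring closure? At the geometry's own level I find a barrier of 31.6 kcal/mol in electronic energy above the minimum at the reactant end of the path at B3LYP-D3(BJ)/def2-SVP in the gas phase. And what is left at the product end? The same calculation returns a reaction energy of -0.4 kcal/mol in electronic energy between the minima at the two ends of the path at B3LYP-D3(BJ)/def2-SVP in the gas phase.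

Next question: what do the other levels make of this saddle point? I take them by name, beginning with the closest relative. It yields a barrier of 31.8 kcal/mol in electronic energy above the minimum at the reactant end of the path at B3LYP/def2-SVP//B3LYP-D3(BJ)/def2-SVP in the gas phase. For the shift, going from B3LYP-D3(BJ)/def2-SVP to B3LYP/def2-SVP//B3LYP-D3(BJ)/def2-SVP, in electronic energy in the gas phase, moves the barrier, counted from the minimum at the reactant end of the path, by 0.2 kcal/mol, which counts as about the same. The reaction energy there comes out as a reaction energy of -0.4 kcal/mol in electronic energy between the minima at the two ends of the path at B3LYP/def2-SVP//B3LYP-D3(BJ)/def2-SVP in the gas phase.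

On to the next name. The single points deliver a barrier of 35.2 kcal/mol in electronic energy above the minimum at the reactant end of the path at M06-2X/def2-TZVP//B3LYP-D3(BJ)/def2-SVP in the gas phase. Here going from B3LYP-D3(BJ)/def2-SVP to M06-2X/def2-TZVP//B3LYP-D3(BJ)/def2-SVP, in electronic energy in the gas phase, raises the barrier, counted from the minimum at the reactant end of the path, by 3.6 kcal/mol. Its two end points give a reaction energy of -4.3 kcal/mol in electronic energy between the minima at the two ends of the path at M06-2X/def2-TZVP//B3LYP-D3(BJ)/def2-SVP in the gas phase.

One name remains. I get a barrier of 32.1 kcal/mol in electronic energy above the minimum at the reactant end of the path at ωB97M-V/def2-TZVP//B3LYP-D3(BJ)/def2-SVP in the gas phase. Beside it stands a reaction energy of -4.9 kcal/mol in electronic energy between the minima at the two ends of the path at ωB97M-V/def2-TZVP//B3LYP-D3(BJ)/def2-SVP in the gas phase. As for the shift, going from B3LYP-D3(BJ)/def2-SVP to ωB97M-V/def2-TZVP//B3LYP-D3(BJ)/def2-SVP, in electronic energy in the gas phase, moves the barrier, counted from the minimum at the reactant end of the path, by 0.6 kcal/mol, which counts as about the same.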